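`c1ccc([C:1]#[N+:8][S-:3])cc1.C[C:2]#[C:5]C1OCCO1`

Right, structures first. C1 carries the phenyl ring and is bonded to N8, and N8 carries S3. That gives a chain of three atoms, C1, N8 and S3, with a formal plus charge on N8 and a formal minus charge on S3. C1 and N8 are joined by a triple bond as drawn. The other partner is an alkyne, with C2 and C5 joined by the triple bond. C2 carries a methyl group. C5 carries a ring with two oxygens, attached through the carbon that stands between those oxygens.

I write the reaction down as drawn: `c1ccc([C:1]#[N+:8][S-:3])cc1.C[C:2]#[C:5]C1OCCO1>>C[c:2]1[s:3][n:8][c:1](-c2ccccc2)[c:5]1C1OCCO1`. As drawn, from left to right, this step is a 1,3-dipolar cycloaddition of a nitrile sulfide to an alkyne.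

I read the bonds off the labels. C1-C5 forms. S3-C2 forms. Those are the two new bonds, and I hold on to them. The phenyl ring stays on C1, the methyl group stays on C2, and the ring with two oxygens stays on C5. N8 stays bonded to C1 and to S3. The drawn product has a five-membered ring with one sulfur, one nitrogen and three carbons. So each end of the chain meets one end of the alkyne: C1 meets C5, and S3 meets C2.

Now I need my terms. Unless something else is named, an energy here is an electronic energy at B3LYP-D3(BJ)/def2-SVP in the gas phase and a barrier is counted from the complex of the two partners. For the bonds, by bond order is meant the Wiberg bond order in the IAO basis. I watch two pairs of atoms: C1 with C5, and S3 with C2. Once 3% of the stretch of the path in which the bonds change lies behind, the electronic energy at B3LYP-D3(BJ)/def2-SVP in the gas phase has come to 16.5 kcal/mol above the complex of the two partners; C1-C5 measures 2.65 Å (bond order 0.06), S3-C2 measures 2.90 Å (0.08).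

Where does the transition state lie? The transition state is reached at 24% of the stretch of the path in which the bonds change. How high is the barrier? The calculation has a 20.0 kcal/mol barrier at B3LYP-D3(BJ)/def2-SVP in the gas phase, in electronic energy, above the complex of the two partners. Beside it stands a 21.2 kcal/mol barrier at ωB97M-V/def2-TZVP//B3LYP-D3(BJ)/def2-SVP in the gas phase, in electronic energy, above the complex of the two partners. How far have the bond changes come at that point? Judged by how far the bond changes have come at the transition state, 19% on average (under 40% early, over 60% late), the transition state is early; the per cent of the stretch says where it lies on the way, which is another measure. The path has a single stage.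

I go back to the same pairs, C5 with C1 and C2 with S3. Once 73% of the stretch of the path in which the bonds change lies behind, the electronic energy at B3LYP-D3(BJ)/def2-SVP in the gas phase has come to 22.3 kcal/mol below the complex of the two partners; C1-C5 measures 1.63 Å (bond order 0.99), S3-C2 measures 2.17 Å (0.88). From the point at 73% of that stretch the energy has 43.7 kcal/mol yet to fall to the minimum at the product end of the path. The step carries a -66.0 kcal/mol reaction energy at B3LYP-D3(BJ)/def2-SVP in the gas phase, in electronic energy, between the minima at the two ends of the path. On the same geometries the more reliable ωB97M-V/def2-TZVP gives this step a reaction energy of -75.3 kcal/mol.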